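Look at the two molecules with me before any energy comes up. Both partners are the same compound, `CC=C=O`, and with the atom labels they read `C[CH:2]=[C:5]=O` and `C[CH:7]=[C:6]=O`. In the one, C2 carries a methyl group and a hydrogen, and its neighbour C5 is doubly bonded to oxygen. In the other, C7 carries the methyl group and the hydrogen, and C6 holds the oxygen. What has to happen to reach `C[C@H:2]1[C:5](=O)[C@H:7](C)[C:6]1=O`? C2-C6 forms and C5-C7 forms, each linking a methyl-bearing carbon of one molecule to the carbonyl carbon of the other. C2-C5 drops to a single bond and C7-C6 drops to a single bond. The product as drawn is a four-membered ring with two ketone groups opposite one another.

Now you want the height of the saddle point. How high is it, in which kind of energy, and counted from where? A convention comes in here: barriers are counted from the separated molecules; unless something else is named they are given in electronic energy, in the gas phase, at ωB97M-V/def2-TZVP//B3LYP-D3(BJ)/def2-SVP. On that footing the climb comes out as an 18.2 kcal/mol barrier in electronic energy above the separated molecules at ωB97M-V/def2-TZVP//B3LYP-D3(BJ)/def2-SVP in the gas phase.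

What happens when you walk through the kinds of energy? At the level of the geometry, going from electronic energy to electronic energy with zero-point energy at B3LYP-D3(BJ)/def2-SVP in the gas phase raises the barrier, counted from the separated molecules, by 1.6 kcal/mol. For the next kind, going from electronic energy to enthalpy at B3LYP-D3(BJ)/def2-SVP in the gas phase moves the barrier, counted from the separated molecules, by 0.8 kcal/mol, which counts as about the same. Then comes the step you will notice: going from electronic energy to free energy (harmonic, 1 atm) at B3LYP-D3(BJ)/def2-SVP in the gas phase raises the barrier, counted from the separated molecules, by 13.9 kcal/mol. With the single-point energies this appears as a 32.1 kcal/mol barrier in free energy (harmonic, 1 atm) above the separated molecules at ωB97M-V/def2-TZVP//B3LYP-D3(BJ)/def2-SVP in the gas phase.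

What is the treatment of low modes after Grimme? It touches the entropy alone, leaving every other thermal term harmonic, and lets the entropy of each vibration lie between the harmonic-oscillator value and the free-rotor value, moving toward the rotor as the vibration gets softer. Which free energy of activation comes with it? Treated that way, the same saddle point has a 32.4 kcal/mol barrier in free energy (low modes after Grimme, 1 atm) above the separated molecules at ωB97M-V/def2-TZVP//B3LYP-D3(BJ)/def2-SVP in the gas phase.

And the standard state? Keeping the harmonic treatment, the calculation finds a 30.2 kcal/mol barrier in free energy (harmonic, 1 M) above the separated molecules at ωB97M-V/def2-TZVP//B3LYP-D3(BJ)/def2-SVP in the gas phase.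

One question is left: from where do you count? The two molecules form a complex on their way to the saddle point, and that complex is a starting point of its own. Counted from it, the computed value is a 21.3 kcal/mol barrier in electronic energy above the complex of the two partners at ωB97M-V/def2-TZVP//B3LYP-D3(BJ)/def2-SVP in the gas phase. The free energy from there is a 25.7 kcal/mol barrier in free energy (harmonic, 1 M) above the complex of the two partners at ωB97M-V/def2-TZVP//B3LYP-D3(BJ)/def2-SVP in the gas phase. How far apart do the two zeros lie at the level of the geometry? There, counted from the complex of the two partners the barrier in electronic energy at B3LYP-D3(BJ)/def2-SVP in the gas phase is 4.6 kcal/mol higher than counted from the separated molecules. Keep basis-set superposition in mind: with a double-zeta basis, partners that sit close use each other's basis functions, so the complex and the saddle point both come out a few kcal/mol too low relative to the separated molecules.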